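`COc1cc[n:5]cc1.C1CC1[C:3](=[O:6])[O:9][OH:4]`

This case is best read from the groups around the reacting atoms. N5 is the ring nitrogen of a pyridine, and a methoxy group stands on the ring carbon across from it. On the other partner a cyclopropyl ring is attached to C3, which carries the doubly bonded O6 and the peroxide chain O9-O4-H4. The reaction as drawn is `COc1cc[n:5]cc1.C1CC1[C:3](=[O:6])[O:9][OH:4]>>COc1cc[n+:5]([O-:4])cc1.C1CC1[C:3]([OH:6])=[O:9]`. As drawn, from left to right, this step is an oxidation of a pyridine at nitrogen to its N-oxide by a peracid.

The drawing fixes which bonds are at stake. N5-O4 and H4-O6 form, while O4-H4 and O4-O9 break. In the drawn structures C3-O6 drops to a single bond and O9-C3 rises to a double bond.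

From the structures alone, the forecaster reasoned that the methoxy group should raise the nucleophilicity of N5 and lower the barrier. It thought that the cyclopropyl group would make the peroxide a slightly poorer electrophile, but that the weak O4-O9 bond would matter more. The forecaster argued that O4-O9 would have to lengthen for N5 to bond to O4. The shift of H4 to O6 was thought to be a response to negative charge developing on O9, so O4-O9 cleavage would lead and H4-O6 would form subsequently. The forecaster judged that the transition state would be central, with N5-O4 partly formed and O4-O9 part-way broken. It reasoned that peroxide cleavage and proton shift would be out of step, and that the path would run in two stages.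

Throughout this discussion, the level is B3LYP-D3(BJ)/def2-SVP in the gas phase, the energies are given in electronic energy and a barrier is counted from the complex of the two partners, unless something else is named. Charges are IAO charges and bond orders are Wiberg bond orders in the IAO basis.

Take N5 and O4 as the guide along the path. The point at 3% of the stretch of the path in which the bonds change has an electronic energy at B3LYP-D3(BJ)/def2-SVP in the gas phase of 18.4 kcal/mol above the complex of the two partners, with 2.14 Å for N5-O4 (bond order 0.13), 1.75 Å for H4-O6 (0.10), 0.99 Å for O4-H4 (0.74), 1.55 Å for O4-O9 (0.83).

Where does the transition state lie? The transition state lies at 43% of the stretch of the path in which the bonds change. On its position, the blind forecast that the transition state would be central does not hold: early or late is judged here by the bond orders: on average the four forming and breaking bonds have come 29% of their way at the transition state (early under 40%, late over 60%), which makes it early; the place on the way, in per cent of the stretch, is a second measure.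

For the height of this transition state, the calculation finds a 31.1 kcal/mol barrier above the complex of the two partners, in electronic energy at ωB97M-V/def2-TZVP//B3LYP-D3(BJ)/def2-SVP in the gas phase. The profile along the path itself carries a 25.6 kcal/mol barrier above the complex of the two partners, in electronic energy at B3LYP-D3(BJ)/def2-SVP in the gas phase. The blind forecast of 13.0 kcal/mol for the barrier in electronic energy above the complex of the two partners at B3LYP-D3(BJ)/def2-SVP in the gas phase proved 12.6 kcal/mol too low.

Do the four bonds change together or one after the other? Along the path O4-O9 changes before N5-O4. O4-O9 is half changed at 39% of the stretch of the path in which the bonds change, and H4-O6 is half changed at 84% of that stretch. Turning to the peroxide link and the proton's new partner, the blind forecast that O4-O9 would change before H4-O6 along the path holds: along the path H4-O6 lags behind O4-O9. As for the shape of the profile, the forecast that the path would run in two stages does not hold: the path runs in one stage.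

Now N5-O4 and O4-O9 are the bonds to read. The point at 50% of the stretch of the path in which the bonds change has an electronic energy at B3LYP-D3(BJ)/def2-SVP in the gas phase of 25.2 kcal/mol above the complex of the two partners, with 1.75 Å for N5-O4 (bond order 0.57), 1.59 Å for H4-O6 (0.18), 1.02 Å for O4-H4 (0.68), 1.96 Å for O4-O9 (0.37).

At 50% of that stretch the path is not yet at its end: the energy there lies 53.3 kcal/mol above the minimum at the product end of the path. The step as a whole has a reaction energy that comes to -28.1 kcal/mol between the minima at the two ends of the path, in electronic energy at B3LYP-D3(BJ)/def2-SVP in the gas phase.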